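Same two molecules at the start of both paths. The diene is `C1CC12[CH:3]=[CH:7][CH:5]=[CH:2]2` and the dienophile is `c1ccc([CH:9]=[S:8])cc1`. What differs is the name of the path: one goes exo, the other endo. Their products are `[CH:5]1=[CH:7][C@H:3]2[C@H:9](c3ccccc3)[S:8][C@@H:2]1C21CC1` for exo and `[CH:5]1=[CH:7][C@H:3]2[C@@H:9](c3ccccc3)[S:8][C@@H:2]1C21CC1` for endo, and as drawn they differ at one centre, C9, the carbon that carries the phenyl group.

I read the diene now. It is a five-membered ring with two double bonds, C3-C7 and C5-C2, and C7-C5 is the single bond between them. C3 and C2 both sit on the spiro carbon, and that carbon also belongs to a three-membered ring. The dienophile has one double bond, C9-S8. C9 bears the phenyl group and a hydrogen.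

Now I fix the bond changes. C3 meets C9, and C2 meets S8. Two bonds form, C3-C9 and C2-S8, and this is the same on both paths. C7-C5 rises to a double bond. C3-C7 drops to a single bond. C5-C2 drops to a single bond. C9-S8 drops to a single bond. The reacting atoms make a ring of six at the transition state: C3, C7, C5, C2, S8 and C9. The spiro carbon stays outside that ring, as a bridge between C3 and C2.

The fork lies in the name of the path. I write down what is open. How far has each new bond come at each transition state? How high is each barrier? Which path has the smaller one, and by how much? What tells the two transition states apart? And what of the two products?

I take the exo path. The saddle point shows C3-C9 at 2.22 Å and C2-S8 at 2.41 Å at the exo transition state. One contact is carbon to carbon, the other carbon to sulfur. I want progress on one common measure, and for that I turn to bond orders. Bond orders are Wiberg bond orders in the IAO basis, at B3LYP-D3(BJ)/def2-SVP. Which new bond has come further on this path? At the exo transition state, C2-S8 and C3-C9 are about equally far along.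

I move to the endo path, with the same two contacts. Its optimised structure has C3-C9 at 2.25 Å and C2-S8 at 2.38 Å at the endo transition state. I hold those lengths beside the exo pair.

Now the heights. Both paths leave from the same two molecules. Unless the sentence names something else, read every energy as electronic energy at ωB97M-V/def2-TZVP on geometries from B3LYP-D3(BJ)/def2-SVP in the gas phase and every barrier as measured from the separated molecules. With that settled, I compare the two saddle points. In the calculation, going from the exo path to the endo path lowers the barrier in electronic energy above the separated molecules at ωB97M-V/def2-TZVP//B3LYP-D3(BJ)/def2-SVP in the gas phase by 1.8 kcal/mol, from 7.4 kcal/mol to 5.6 kcal/mol. I commit to the outcome: the endo path is favoured over the exo path, of the paths computed.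

What sets the transition states apart? I go one question at a time. Where does each stand along its path? The transition state is central in both paths. How do the two new bonds share the progress? The two paths are about the same in the share of its change in bond order that C3-C9 has made and the share of its change in bond order that C2-S8 has made, all at the transition state. What about the products, which differ at C9? The reaction energy in electronic energy between the separate, relaxed molecules of the two sides at ωB97M-V/def2-TZVP//B3LYP-D3(BJ)/def2-SVP in the gas phase on the exo path, -25.7 kcal/mol, and that on the endo path, -26.6 kcal/mol, are about the same. One question remains: how far does the gap hang on the method? The barrier in electronic energy above the separated molecules at B3LYP-D3(BJ)/def2-SVP in the gas phase on the endo path, 1.3 kcal/mol, is lower than that on the exo path, 2.9 kcal/mol.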